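Read off the drawing, the reaction `O[CH3:6].C[C-:8]=[N+:1]=[CH2:9]>>C/[C:8](=[N:1]/[CH3:9])[CH2:6]O` has a hydroxyl group on one reacting carbon and a methyl group on another. This step is classed by the bonds that change in it: a carbon-carbon bond forms, a carbon-hydrogen bond forms, a carbon-hydrogen bond breaks and a carbon-nitrogen double bond becomes a single bond; the other members are steps that start from two molecules, taken from a public data set and computed anew, that share this pattern. Of a structure only the changing bonds, and which of them have an atom in common, decide on membership; 10 non-hydrogen atoms is the largest member's size. One molecule, `[CH3:6]O`, is methanol: C6 carries the hydroxyl group and three hydrogens, and H6 is one of these three. The other, `[CH2:9]=[N+:1]=[C-:8]C`, is an open chain of C8, N1 and C9 joined by two adjacent double bonds. C8 bears the methyl group and a formal negative charge. N1, at the centre of the chain, bears a formal positive charge and has no other substituent. C9 is a terminal methylene carbon with two hydrogens. The new carbon-carbon bond, C6-C8, links the methanol carbon to the negatively charged end of the chain. H6 is transferred from C6 to the other end of the chain: C6-H6 breaks and C9-H6 forms. C9-N1 drops to a single bond. Drawn uncharged, the product `[CH3:9]/[N:1]=[C:8](/C)[CH2:6]O` has C8 bearing the methyl group, a hydroxymethyl group built on C6, and a double bond to N1, while C9 is now a methyl group on N1.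

Gas phase, electronic energies, barriers from the separated molecules; the geometries come from B3LYP-D3(BJ)/def2-SVP. At M06-2X/def2-TZVP this step's barrier is 40.3 kcal/mol, at ωB97M-V/def2-TZVP 39.0 kcal/mol: a move by -1.3 kcal/mol. Over 78 steps of the class, computed alike, that change has a median of -1.2 kcal/mol; its middle eight tenths run from -1.8 kcal/mol to -0.5 kcal/mol: this step lies inside that span. What to allow for on a next step of this class computed alike: 0.7 kcal/mol around the barrier at M06-2X/def2-TZVP with the class's median added, as in eight of ten or more of these steps. Left as it stands, this step's 40.3 kcal/mol at M06-2X/def2-TZVP lies 1.3 kcal/mol from its barrier at ωB97M-V/def2-TZVP; once the median is added the distance is 0.1 kcal/mol (the sum: 39.1 kcal/mol): within the allowance. The 78 steps counted include this step.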